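Question: for the rearrangement `CC(=O)O/[CH:9]=[CH:4]\[CH2:2][O:5][CH:8]=[CH2:7]>>CC(=O)O[C@@H:9]([CH2:7][CH:8]=[O:5])[CH:4]=[CH2:2]`, taken through a boat-shaped ring of six reacting atoms, how high is the barrier, how long are the two changing sigma bonds at the saddle point, and where on the path does that saddle point lie?

The forecaster thought at once of a sigmatropic shift of an allyl vinyl ether, with six electrons moving round a cyclic array. The forecaster reasoned that the acetoxy oxygen on C9 should help the terminus that receives the new bond, while the ester carbonyl was thought to pull the other way, so that the net effect of the substituent would be small. The boat shape was expected to cost energy against a chair, since the two fragments would lie eclipsed, and the forecaster concluded that the barrier should be set above a chair's value accordingly. For the geometry, the forecaster pictured a carbon-oxygen bond already stretched while the new carbon-carbon bond would still be long. The forecaster argued that the formation of a strong carbonyl group should keep the saddle point from lying late, and it reasoned that both bonds would be about midway in their change, so that the placement should be central.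

Now the structures themselves. In the reactant `CC(=O)O/[CH:9]=[CH:4]\[CH2:2][O:5][CH:8]=[CH2:7]` the ether oxygen O5 joins the vinyl carbons C8 and C7 to the allyl chain of C2, C4 and C9, and C9 carries the acetoxy group. In the product `CC(=O)O[C@@H:9]([CH2:7][CH:8]=[O:5])[CH:4]=[CH2:2]` C7-C9 is a new bond, O5-C2 is lost, C8-O5 rises to a double bond and C2-C4 rises to a double bond, while C7-C8 drops to a single bond and C4-C9 drops to a single bond.

The geometry comes before the energy. The breaking bond starts as O5-C2 measuring 1.42 Å at the reactant end of the path, and the optimised saddle point has O5-C2 measuring 2.05 Å at the transition state. On this ether bond, the forecast of 1.95 Å for O5-C2 is 0.10 Å shorter than the calculated value and counts as a hit. The other sigma bond appears there as C7-C9 measuring 2.45 Å, on its way to C7-C9 measuring 1.53 Å at the product end of the path. The blind forecast of 2.25 Å for C7-C9 at the transition state is 0.20 Å shorter than the calculated value.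

The height of the saddle point needs a convention: barriers are counted from the minimum at the reactant end of the path; unless something else is named they are given in electronic energy, in the gas phase, at PBE0-D3(BJ)/def2-SVP//B3LYP-D3(BJ)/def2-SVP. With the other functional and a triple-zeta basis the calculation gives a barrier in electronic energy above the minimum at the reactant end of the path at B3LYP-D3(BJ)/def2-TZVP//B3LYP-D3(BJ)/def2-SVP in the gas phase that comes to 30.8 kcal/mol. At the reference level the climb is a barrier in electronic energy above the minimum at the reactant end of the path at PBE0-D3(BJ)/def2-SVP//B3LYP-D3(BJ)/def2-SVP in the gas phase that comes to 36.5 kcal/mol. As to that height, the blind forecast of 33.0 kcal/mol for the barrier in electronic energy above the minimum at the reactant end of the path at PBE0-D3(BJ)/def2-SVP//B3LYP-D3(BJ)/def2-SVP in the gas phase lies 3.5 kcal/mol under the calculated value. The step ends with a -14.4 kcal/mol reaction energy in electronic energy between the minima at the two ends of the path at PBE0-D3(BJ)/def2-SVP//B3LYP-D3(BJ)/def2-SVP in the gas phase.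

What remains is the place of the saddle point on the path, and for that the bond orders are needed: charges are IAO charges and bond orders are Wiberg bond orders in the IAO basis, at B3LYP-D3(BJ)/def2-SVP. In these terms O5-C2 has covered 64% of the way to its product bond order at the transition state, and C7-C9 has covered 28% of the way to its product bond order. Against the guess that both bonds would be about midway, O5-C2 lies beyond that point and C7-C9 falls short of it. Over the pair, the two forming and breaking bonds have made 46% of their change in bond order on average. The blind forecast that the transition state would be central holds: the saddle point is central.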